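`CO[C:7]1=[C:2](N(C)C(C)=O)[C@H:1]2CC[C@@H:6]1[C:9]2=[O:3]>>CO[C:7]1=[CH:6]CC[CH:1]=[C:2]1N(C)C(C)=O.[C-:9]#[O+:3]`

`CO[C:7]1=[C:2](C=O)[C@H:1]2CC[C@@H:6]1[C:9]2=[O:3]>>CO[C:7]1=[CH:6]CC[CH:1]=[C:2]1C=O.[C-:9]#[O+:3]`

The two reactions shown share their class: either one, taken from left to right as drawn, is a cheletropic loss of carbon monoxide from a cyclic ketone to a diene.

The two structures differ at one position: C2 bears an acetyl(methyl)amino group, attached through its nitrogen, in the acetyl(methyl)amino member, and a formyl group, attached through its carbon, in the formyl member. Each left-hand side is one molecule, a six-membered carbon ring in which C1 and C6 are spanned by a one-carbon bridge, the ketone carbon C9 with its oxygen O3. That ring holds a double bond between C2 and C7, and C7 carries a methoxy group. Each right-hand side is two molecules: carbon monoxide, made up of C9 and O3, and a six-membered ring with two double bonds, a diene running through C1, C2, C7 and C6. The bond changes are the same in both members. C1-C9 and C6-C9 break, so the right-hand sides have no bond between C9 and the ring. C1-C2 rises to a double bond, and C7-C6 rises to a double bond. C2-C7 drops to a single bond. C9-O3 rises to a triple bond. The changed group stands on C2 on both sides, and C2 is itself an atom whose bonds change. On the left-hand side C2 is an alkene carbon next to C1, two bonds from C9. On the right-hand side C2 is an inner carbon of the diene, between the terminal carbon C1 and the other inner carbon C7.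

Lower means more negative or less positive, and a lower member is named only where the two differ by more than 1.0 kcal/mol; a reaction energy is, for both members, the difference between the separate, relaxed molecules of the two sides, left-hand side subtracted from right-hand side; the four numbers rest on the structures optimised at B3LYP-D3(BJ)/def2-SVP, on which the harmonic frequencies are computed at the same level; neither the level nor the medium changes: each number is a reaction energy at B3LYP-D3(BJ)/def2-SVP in the gas phase; each free energy is that of ideal gases at 1 atm and 298.15 K; two product molecules have more free motion than the one reactant had, and only the free energy counts that gain of entropy.

Taken in electronic energy, the reaction energy is 7.4 kcal/mol in the acetyl(methyl)amino member's case and 12.8 kcal/mol in the formyl member's: the acetyl(methyl)amino member is lower in reaction energy by 5.4 kcal/mol.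

For the reaction energy in free energy the calculation returns -7.1 kcal/mol for the acetyl(methyl)amino member and -2.1 kcal/mol for the formyl member: a difference of 5.0 kcal/mol, and the acetyl(methyl)amino member lies lower.

The difference, the formyl member's reaction energy less the acetyl(methyl)amino member's, is itself a reaction energy: that of a formal exchange, the formyl member's reaction run forwards and the acetyl(methyl)amino member's run backwards.

Between electronic energy and free energy the shifts in reaction energy are -14.5 kcal/mol for the acetyl(methyl)amino member, -14.9 kcal/mol for the formyl member; the difference was +5.4 kcal/mol and becomes +5.0 kcal/mol: a change of 0.4 kcal/mol.

For this class the count runs over 320 pairs, which draw on 264 reactions: a reaction energy shifts by 14.8 kcal/mol in the median, a difference by 0.3 kcal/mol (sizes only); eight in ten differences change by 0.7 kcal/mol at most; a lower member can be named in electronic energy in 192 pairs: in free energy the same member is lower in 163, the other in none, and the call is too close in 29; this pair is part of that count.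

If a further pair from the class is to be judged, the difference in free energy can be put equal to the one in electronic energy, a rule that is off by 0.7 kcal/mol or less eight times out of ten; of the 192 ranked pairs the ranking survives in 163; single reaction energies are shifted at least twice as much, 14.8 kcal/mol against 0.3 kcal/mol in the median; the accuracy of the harmonic treatment is not what these counts test.

For this pair the rule is off by 0.4 kcal/mol, a miss within the 0.7 kcal/mol that covers eight pairs in ten; in electronic energy as in free energy, the lower reaction energy belongs to the acetyl(methyl)amino member.

How often such an estimate holds was counted on some computed cases of the class; for further cases it may hold less often.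

With the geometries unchanged, a better level, ωB97M-V/def2-TZVP, gives electronic reaction energies of +3.8 kcal/mol for the acetyl(methyl)amino member and +7.5 kcal/mol for the formyl member.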